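In the reactant `C/[CH:8]=[N:5]\[N:1](N)[C:7]#N` a methyl group sits on C8, and C8 is double-bonded to N5. N5 is joined to N1, and N1 carries two groups: an amino group and the cyano group, attached through C7. The full step as drawn is `C/[CH:8]=[N:5]\[N:1](N)[C:7]#N>>C[CH:8]([C:7]#N)/[N:5]=[N:1]/N`.

What must change can be read off the two sides. C8-C7 forms and N1-C7 breaks, so the cyano group passes from N1 to C8. N1-N5 rises to a double bond, and C8-N5 drops to a single bond. At the transition state the reacting atoms form a ring of four atoms.

What should such a shift cost? The forecaster reasoned that the cyano group could carry negative charge in transit. It expected N1, N5 and C8 to share a positive charge, with help from the amino and methyl groups. That ionic character should lower the barrier, yet a bridged geometry would still cost energy.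

The forecaster judged N1-C7 to be the weaker bond, and it expected that bond to stretch ahead of the growth of C8-C7. The forecaster pictured C7 about equidistant from N1 and C8 at the saddle, and it judged the transition state central. A single transfer with one saddle was expected, so the path would run in one stage.

Now the path itself. What follows is electronic energy at B3LYP-D3(BJ)/def2-SVP in the gas phase wherever nothing else is named, with each barrier counted from the minimum at the reactant end of the path. The bond orders are of Wiberg's kind, in the IAO basis.

On the climb the bonds to look at are C8-C7 and N1-C7, and at 24% of the stretch of the path in which the bonds change the electronic energy at B3LYP-D3(BJ)/def2-SVP in the gas phase is 57.2 kcal/mol above the minimum at the reactant end of the path, with C8-C7 at 2.02 Å (bond order 0.36), N1-C7 at 1.46 Å (0.93).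

Where does the transition state lie? The transition state lies at 28% of the stretch of the path in which the bonds change. As for its position, the blind forecast that the transition state would be central does not hold: judged by how far the bond changes have come, the transition state is early. The lengths just before the saddle also put C7 nearer to N1 than to C8, rather than about equidistant as the forecaster pictured.

How high is this saddle point? The calculation finds a barrier of 57.7 kcal/mol in electronic energy above the minimum at the reactant end of the path at B3LYP-D3(BJ)/def2-SVP in the gas phase. Beside it stands a barrier of 60.5 kcal/mol in electronic energy above the minimum at the reactant end of the path at ωB97M-V/def2-TZVP//B3LYP-D3(BJ)/def2-SVP in the gas phase. The blind forecast of 38.0 kcal/mol for the barrier in electronic energy above the minimum at the reactant end of the path at B3LYP-D3(BJ)/def2-SVP in the gas phase lies 19.7 kcal/mol under the calculated value.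

What of the two bonds at C7? On their sequence, the blind forecast that N1-C7 would change before C8-C7 along the path has the numbers leaning against it: they put C8-C7 ahead, though not by enough on every measure for a firm call. The forecast that the path would run in one stage holds: along the path the bonds change in one stage.

The bond to read next is N1-C7, together with its partner C8-C7 at the far side of the saddle. At 73% of the stretch of the path in which the bonds change the electronic energy at B3LYP-D3(BJ)/def2-SVP in the gas phase is 27.4 kcal/mol above the minimum at the reactant end of the path, with C8-C7 at 1.57 Å (bond order 0.93), N1-C7 at 1.82 Å (0.28).

At 73% of that stretch the path is not yet at its end: the energy there lies 44.9 kcal/mol above the minimum at the product end of the path. The whole step comes out with a reaction energy of -17.5 kcal/mol in electronic energy between the minima at the two ends of the path at B3LYP-D3(BJ)/def2-SVP in the gas phase.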